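`C[C:4](=[C:9]=O)[C@H:5](N)O`

Look at the ring of four atoms that the reacting atoms form at the saddle point: C5, C4, C9 and H5. You can read the step straight from the structures. The reactant is `C[C:4](=[C:9]=O)[C@H:5](N)O`. In it C5 carries an amino group, a hydroxyl group and H5, and its neighbour C4 carries a methyl group and is doubly bonded to C9, the carbon that also holds the oxygen. The product is `C/[C:4]([CH:9]=O)=[C:5](\N)O`.

What has to happen? H5 moves across from C5 to C9. The C5-H5 bond breaks and the C9-H5 bond forms. Then the bonds between the carbons: C5-C4 rises to a double bond, and C4-C9 drops to a single bond. What you end with is an aldehyde group on C4 and a carbon-carbon double bond whose other end, C5, keeps the nitrogen and the oxygen.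

The saddle point and the minima on both sides of it were optimised at B3LYP-D3(BJ)/def2-SVP; each of the other levels is a single point on those geometries. So here are the questions for you. How high is the barrier at the level of the geometries? What do the other levels give for it? One convention before any number: energies are given in electronic energy at B3LYP-D3(BJ)/def2-SVP in the gas phase, unless something else is named, and a barrier is counted from the minimum at the reactant end of the path.

Now the climb for this hydrogen shift: with the saddle point and the minima on both sides kept as optimised at B3LYP-D3(BJ)/def2-SVP, the barrier in electronic energy above the minimum at the reactant end of the path in the gas phase comes to 34.5 kcal/mol at B3LYP-D3(BJ)/def2-SVP, 42.5 kcal/mol at M06-2X/def2-TZVP and 40.8 kcal/mol at ωB97M-V/def2-TZVP.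

Next, what is left at the end of the path? At the level of the geometries you find a reaction energy of -22.4 kcal/mol in electronic energy between the minima at the two ends of the path at B3LYP-D3(BJ)/def2-SVP in the gas phase. The next level gives a reaction energy of -17.0 kcal/mol in electronic energy between the minima at the two ends of the path at M06-2X/def2-TZVP//B3LYP-D3(BJ)/def2-SVP in the gas phase. The third level gives a reaction energy of -17.0 kcal/mol in electronic energy between the minima at the two ends of the path at ωB97M-V/def2-TZVP//B3LYP-D3(BJ)/def2-SVP in the gas phase.

Which way and by how much does each barrier differ from that of the geometry's own level? Set against B3LYP-D3(BJ)/def2-SVP, M06-2X/def2-TZVP//B3LYP-D3(BJ)/def2-SVP raises the barrier, counted from the minimum at the reactant end of the path, by 8.1 kcal/mol, both in electronic energy in the gas phase. Set against B3LYP-D3(BJ)/def2-SVP, ωB97M-V/def2-TZVP//B3LYP-D3(BJ)/def2-SVP raises the barrier, counted from the minimum at the reactant end of the path, by 6.3 kcal/mol, both in electronic energy in the gas phase.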